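What sits at the reacting atoms? In the diazo compound `C[C:7](C)=[N+:3]=[N-:8]`, two methyl groups stand on C7, which is joined to N3, and N3 is joined to the terminal nitrogen N8. In the alkene `C[C:4](C)=[CH2:5]`, two methyl groups stand on C4, and the other alkene carbon, C5, is a methylene end.

What do the two molecules give? The product is `C[C:7]1(C)[N:3]=[N:8][C:4](C)(C)[CH2:5]1`. As drawn, from left to right, this step is a 1,3-dipolar cycloaddition of a diazo compound to an alkene.

What does the product look like? It is one molecule, a five-membered ring of C7, N3, N8, C4 and C5, with a double bond between the two nitrogens.

Which bonds are new? C7-C5 forms, joining the diazo carbon to the methylene end. N8-C4 forms, joining the terminal nitrogen to the carbon with the two methyl groups.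

Which bonds are gone? None vanishes as drawn: C7-N3 drops to a single bond, and C5-C4 drops to a single bond.

What becomes of the formal charges? The plus on N3 and the minus on N8 stand on the reactant side alone.

A reaction energy is the difference between the separate, relaxed molecules of the two sides; the energies are electronic, in the gas phase; both levels are run on one set of geometries, from B3LYP-D3(BJ)/def2-SVP. At B3LYP/def2-SVP this step's reaction energy is -28.3 kcal/mol; at B3LYP-D3(BJ)/def2-SVP it is -36.2 kcal/mol, a shift of -7.9 kcal/mol. Within the class, over 719 counted steps, the shift has a median of -7.8 kcal/mol, eight of ten from -9.7 kcal/mol to -6.3 kcal/mol; this step, one of those counted, lies inside that span. On a further step of the class, the estimate of the reaction energy at B3LYP-D3(BJ)/def2-SVP is the value at B3LYP/def2-SVP less 7.8 kcal/mol, usually to within 1.9 kcal/mol, that span's farthest reach from its median; such a margin covers the move from one level to the other and says nothing of the error left at the second. For this step the rule yields -28.3 kcal/mol less 7.8 kcal/mol, that is -36.1 kcal/mol; the calculation at B3LYP-D3(BJ)/def2-SVP has -36.2 kcal/mol, a gap of 0.1 kcal/mol, inside the margin.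

How often such an estimate holds was counted on some computed cases of the class; for further cases it may hold less often.

On the same geometries the more reliable ωB97M-V/def2-TZVP gives this step a reaction energy of -43.8 kcal/mol.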